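The forecaster could see the structures, the bonds that change, the level and the medium. It could see no number of the calculation. The step as drawn is `[N-:9]=[N+:8]=[CH2:1].[CH4:7]>>[H]/[N:9]=[N:8]\[CH2:1][CH3:7]`. Here partner A is `[CH2:1]=[N+:8]=[N-:9]`, which bears C1, N8 and N9, and partner B is `[CH4:7]`, which bears H7 and C7. Read off the drawing, the C7-H7 bond breaks, the N9-H7 bond forms and the C1-C7 bond forms, while C1-N8 drops to a single bond. The reacting atoms C1, N8, N9, H7 and C7 form a ring of five atoms at the transition state.

The forecaster pictured an insertion of the diazo carbon C1 into an unactivated carbon-hydrogen bond, with N9 acting as the base that receives H7. The forecaster judged the reacting groups unhelpful for such a process. The forecaster argued that C7 carries no heteroatom or pi system to weaken its bond to H7. It reasoned that H7 is neither acidic nor hydridic. The forecaster thought partner A a stabilised species with a weak base at N9. Breaking a strong, nonpolar bond while building C1-C7 should demand a compact arrangement around H7. The forecaster inferred a figure for the barrier above the weakly bound complex from these points. The forecaster also expected the overall conversion to run downhill. It reasoned that one carbon-carbon bond and one nitrogen-hydrogen bond would replace one carbon-hydrogen bond. That release of energy should keep the transition state from being very late. H7 should be roughly midway in flight. The forecaster concluded that the transition state would be central. It pictured the breaking bond as stretched and the forming bond as still somewhat long. The forecaster guessed a length for C7-H7 and one for N9-H7.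

Now the calculation. The path has a single stage, with a single imaginary frequency of 1456i cm-1. Within the motion of that mode, of the stretching of the three forming and breaking bonds in the imaginary mode, C7-H7 makes up 53%, of the stretching of the three forming and breaking bonds in the imaginary mode, N9-H7 makes up 46%, and of the stretching of the three forming and breaking bonds in the imaginary mode, C1-C7 makes up 1%.

The geometry comes next. The carbon-hydrogen bond of partner B goes from C7-H7 measuring 1.10 Å at the reactant end of the path to C7-H7 measuring 1.38 Å at the transition state. The forecast of 1.40 Å for C7-H7 came out 0.02 Å too long, which counts as a hit. The optimised structure has N9-H7 measuring 1.34 Å. The forecast of 1.30 Å for N9-H7 came out 0.04 Å too short, which counts as a hit. Between the two carbons the calculation has C1-C7 measuring 2.21 Å, to be set beside C1-C7 measuring 1.52 Å at the product end of the path.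

Lengths alone leave open how far each bond has travelled. On that question, the bond orders are of Wiberg's kind, in the IAO basis and the charges are IAO charges, at B3LYP-D3(BJ)/def2-SVP. Around H7 there stands a bond order of 0.49 for C7-H7 at the transition state, and the bond order of N9-H7 at the transition state, 0.46, and that of C1-C7, 0.44, are about the same. The diazo unit has a bond order of 2.11 for N8-N9 at the transition state and a bond order of 1.29 for C1-N8. As shares of the change along the path, N9-H7 has made 51% of its change in bond order, C1-C7 has made 43% of its change in bond order, and C7-H7 has made 50% of its change in bond order. On average the three forming and breaking bonds stand at 48% of their change in bond order, beside a synchronicity of 0.95 at the transition state. The blind forecast that the transition state would be central holds: this is a central transition state.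

At the carbon terminus of partner A the calculation has -0.42 e on C1 at the reactant end of the path and then -0.22 e on C1 at the transition state. At the nitrogen terminus it has -0.14 e on N9 at the reactant end of the path and then -0.17 e on N9 at the transition state.

The energies remain. For all that comes now, barriers are counted from the complex of the two partners; unless something else is named they are given in electronic energy, in the gas phase, at ωB97M-V/def2-TZVP//B3LYP-D3(BJ)/def2-SVP. Of the two ways in which the frontier orbitals of the partners can pair, the gap from the HOMO of partner A to the LUMO of partner B at B3LYP-D3(BJ)/def2-SVP, 8.1 eV, is smaller than the gap from the HOMO of partner B to the LUMO of partner A at B3LYP-D3(BJ)/def2-SVP, 9.2 eV. The price of reshaping the two molecules falls on both of them: the electronic distortion energy of partner B at B3LYP-D3(BJ)/def2-SVP in the gas phase, 34.6 kcal/mol, is smaller than that of partner A, 43.7 kcal/mol. Against this stands an electronic interaction energy of -20.7 kcal/mol between the two distorted partners at the transition state at B3LYP-D3(BJ)/def2-SVP in the gas phase. The 43.7 kcal/mol of electronic energy to distort partner A, the 34.6 kcal/mol of electronic energy to distort partner B and the electronic interaction energy of -20.7 kcal/mol between them add up to the barrier of 57.6 kcal/mol in electronic energy above the separated molecules at B3LYP-D3(BJ)/def2-SVP in the gas phase. Over the whole step the calculation has a reaction energy of -9.4 kcal/mol in electronic energy between the minima at the two ends of the path at ωB97M-V/def2-TZVP//B3LYP-D3(BJ)/def2-SVP in the gas phase. The climb comes out as a barrier of 61.0 kcal/mol in electronic energy above the complex of the two partners at ωB97M-V/def2-TZVP//B3LYP-D3(BJ)/def2-SVP in the gas phase. The blind forecast of 48.0 kcal/mol for the barrier in electronic energy above the complex of the two partners at ωB97M-V/def2-TZVP//B3LYP-D3(BJ)/def2-SVP in the gas phase came out 13.0 kcal/mol too low.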